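`[CoH:5]<-1(<-[P:2](C)(c2ccccc2)C)(<-[C-:1]#[O+])(<-[C-]#[O+])<-[CH:6](C[C@H](Nc2cc(ccc2C)C)C2CCCCC2)=[CH2:3]1>>[Co:5](<-[P:2](C)(c1ccccc1)C)([C@@H:6]([CH3:3])C[C@@H](C1CCCCC1)Nc1cc(C)ccc1C)(<-[C-]#[O+])<-[C-:1]#[O+]`

I start at the far end of the drawing, at the cyclohexyl ring. The ring sits on a carbon that also holds a nitrogen, and that nitrogen carries the dimethylphenyl group. One methylene further on, I reach C6. C6 is double bonded to C3, and that pair sits side-on on the metal. H5 sits on the metal too. Now I take stock at the cobalt. In the starting complex Co5 bears dimethylphenylphosphine and two carbon monoxide ligands. At the start P2 stands beside H5 on Co5. At the start the alkene is already lined up with the bond from Co5 to H5. What happens here is an insertion of an alkene into a cobalt-hydrogen bond that gives the branched alkyl. C3-H5 forms while Co5-H5 and Co5-C3 turn into an agostic contact. A neural network potential named OrbMol v2 yielded structures and energies; OrbMol v2 was fitted to ωB97M-V/def2-TZVPD, and a small network trained at this level on similar steps corrected energies and geometries alike. The complex was taken as a singlet throughout.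

The forecaster saw the drawing, the kind of step, the method and a note on the starting form, but no number. The forecaster took the start for a saturated cobalt centre and reasoned that insertion would leave an electron-short alkyl with an open site, filled at best by a weak agostic contact. It judged that the new carbon-hydrogen bond would pay for much of the lost cobalt-hydrogen bond and side-on hold. The branched outcome put a secondary carbon, C6, on cobalt, and its bulky chain crowded the phosphine and weakened the cobalt-carbon bond, which pointed to a near-balanced or slightly uphill step. The carbonyls made the hydride less hydridic, the phosphine partly offset this, and the alkene needed no large reorganisation, which left a modest barrier with a little added for hindrance. It pictured the saddle as a stretched hydride passing to C3, with the hydrogen still bound to the metal and the new bond still long.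

Now I open the calculation. Counting starts at the first minimum, with gas-phase electronic energy. I find a climb of 3.5 kcal/mol to the saddle point. The barrier belongs to one initial conformer. For the barrier the guess came to 10.0 kcal/mol, 6.5 kcal/mol too high. The end lies 8.0 kcal/mol below the start. For end minus start the forecast was 3.0 kcal/mol, 11.0 kcal/mol too high.

I go to the new bond. At the saddle point C3-H5 is 1.62 Å, in the product form 1.16 Å. For C3-H5 in the transition state the forecast was 1.65 Å, 0.03 Å too long. Then I read the metal and its hydrogen. Co5-H5 is 1.48 Å in the reactant form, 1.50 Å at the transition state and 1.75 Å in the product form. The guess of 1.55 Å for Co5-H5 at the transition state proved 0.05 Å too long. The metal and C3 come next. In the reactant form Co5-C3 is 2.22 Å, at the saddle point 2.12 Å, in the product form 2.21 Å. At the end H5 and C3 are held by Co5 in an agostic contact that is not drawn. C6 stays on the metal. Co5-C6 is 2.08 Å in the transition state and 1.96 Å in the product form. C6-C3 is 1.36 Å in the reactant form, 1.40 Å at the saddle and 1.50 Å in the product form. I check the shape of the saddle. At the saddle point the angle Co5-H5-C3 comes to 86°, and the angle C6-Co5-H5 measures 88° in the transition state. Co5-C1 is 1.75 Å in the reactant form, 1.77 Å at the transition state and 1.77 Å in the product form. Two notes remain for me. Electronic energies contain no zero-point energy, while a hydrogen moves in this step. Forms with the ligands rearranged were not computed.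

The drawing fixed which carbon ends on cobalt, and the calculation did not choose it.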